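`Fc1ccc([C:2]#[N+:4][O-:7])cc1.FC(F)(F)[C:1]#[CH:6]>>Fc1ccc(-[c:2]2[n:4][o:7][c:1](C(F)(F)F)[cH:6]2)cc1`

`C[Si](C)(C)[C:2]#[N+:4][O-:7].FC(F)(F)[C:1]#[CH:6]>>C[Si](C)(C)[c:2]1[n:4][o:7][c:1](C(F)(F)F)[cH:6]1`

The two reactions drawn here belong to one class: read from left to right, each is a 1,3-dipolar cycloaddition of a nitrile oxide to an alkyne.

One change separates the two structures: the group on C2. In the 4-fluorophenyl member, C2 is bonded to a carbon of a benzene ring, and the fluorine stands para to that carbon. In the trimethylsilyl member, C2 is bonded to a silicon atom that carries three methyl groups.

The rest of the drawing is common to both reactions. The nitrile oxide is the chain C2, N4, O7, with a triple bond C2-N4, a formal plus charge on N4 and a formal minus charge on O7. The alkyne partner has a triple bond C6-C1, with a hydrogen on C6 and a trifluoromethyl group on C1.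

Two bonds form: C2-C6 and O7-C1. No bond is drawn as breaking. The triple bonds C2-N4 and C6-C1 both end up as bonds of the new ring, and the formal charges are gone from the product.

The changed group sits directly on a reacting atom: C2 is one end of the new bond C2-C6.

Each product is an isoxazole, a ring of five atoms running C2, N4, O7, C1, C6 and back to C2. It carries the member's own group on C2, the trifluoromethyl group on C1 and the hydrogen on C6.

The two barriers have the same kind of zero: the separated molecules; no structure is optimised anew in the solvent model: the geometries are the gas-phase ones; no lower barrier is named where the two lie within 1.0 kcal/mol; electronic energy and the level B3LYP-D3(BJ)/def2-SVP apply to every barrier here.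

In the gas phase, the 4-fluorophenyl member has a barrier of 9.0 kcal/mol and the trimethylsilyl member one of 13.1 kcal/mol; the 4-fluorophenyl member's is the lower by 4.1 kcal/mol.

In a conductor-like polarizable continuum model of acetonitrile the calculation gives 9.6 kcal/mol for the 4-fluorophenyl member and 13.2 kcal/mol for the trimethylsilyl member; between the two lies a gap of 3.6 kcal/mol, the 4-fluorophenyl member being the lower.

Set against the gas phase, the conductor-like model of acetonitrile moves the 4-fluorophenyl member's barrier by +0.6 kcal/mol and the trimethylsilyl member's by +0.1 kcal/mol; the gap between the two, counted as the trimethylsilyl member's barrier less the 4-fluorophenyl member's, changes from +4.1 kcal/mol to +3.6 kcal/mol, by 0.5 kcal/mol.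

Among 182 counted pairs that 139 reactions of the class form, barriers move by 2.0 kcal/mol in the median, gaps by 0.3 kcal/mol, each taken without its sign; in eight of ten pairs the gap moves by 0.9 kcal/mol at most; the order that is called in the gas phase, in 99 pairs, stands in the conductor-like model of acetonitrile in 86, is turned round in none and is too close to call in 13; this pair is among those counted.

As for a further pair of this class, the gap in the gas phase stands for the gap in the conductor-like model of acetonitrile, give or take 0.9 kcal/mol in eight cases of ten; a barrier by itself moves by 2.0 kcal/mol in the median, at least twice as far as a gap (0.3 kcal/mol); what is counted is what the change of medium does to a pair's gap, not the error of the continuum model.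

Worked on this pair: a move of 0.5 kcal/mol, within the allowance of 0.9 kcal/mol; and the order stands: the lower barrier is the 4-fluorophenyl member's in the gas phase and in the conductor-like model of acetonitrile.

How often such an estimate holds was counted on some computed cases of the class; for further cases it may hold less often.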